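`O=[N+]([O-])c1cccc(/[N:1]=[CH:3]/[O:5][c:8]2ccccc2)c1`

C8-N1 has to be made and C8-O5 has to be broken in the step drawn as `O=[N+]([O-])c1cccc(/[N:1]=[CH:3]/[O:5][c:8]2ccccc2)c1>>O=[N+]([O-])c1cccc([N:1]([CH:3]=[O:5])[c:8]2ccccc2)c1`. C8 is a ring carbon of a phenyl group, and the other atoms of that ring stay as they are. On the left this phenyl group hangs on O5, and O5 is joined to C3, which carries one hydrogen and a double bond to N1. N1 bears the second benzene ring, with the nitro group meta to N1.

On the right, N1 carries three groups: the phenyl group through C8, the nitrophenyl ring, and C3. C3 is now a formyl carbon. As drawn, C3-N1 drops to a single bond and O5-C3 rises to a double bond. So C8 trades O5 for N1 as its neighbour. Left and right hold the same atoms: nothing enters and nothing leaves.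

The step drawn here, read from left to right, is a Chapman rearrangement.

The drawing names the atoms; the place, the height and the extent of the change along the path remain open. Where on the path does the transition state lie? The transition state comes at 45% of the stretch of the path in which the bonds change.

The height of that point needs a convention for the energies, and the bonds need one for their orders. What follows is electronic energy at B3LYP-D3(BJ)/def2-SVP in the gas phase wherever nothing else is named, with each barrier counted from the minimum at the reactant end of the path. By bond order is meant the Wiberg bond order in the IAO basis. How high is the barrier? The calculation finds a barrier in electronic energy above the minimum at the reactant end of the path at B3LYP-D3(BJ)/def2-SVP in the gas phase that comes to 45.1 kcal/mol. Beside it stands a barrier in electronic energy above the minimum at the reactant end of the path at ωB97M-V/def2-TZVP//B3LYP-D3(BJ)/def2-SVP in the gas phase that comes to 46.9 kcal/mol.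

C8 carries both of the bonds that are drawn as made and broken, so the extent of the change at the transition state is a matter of these two. How far have C8-N1 and C8-O5 changed in bond order at the transition state? The two forming and breaking bonds have made 47% of their change in bond order at the transition state, on average: by that measure (under 40% early, over 60% late) it is central; where it lies on the way, in per cent of the stretch, is another measure.

Along the path the bonds change in one stage. Now to the path itself, and to C8 with its neighbours N1 and O5. 49% into the stretch of the path in which the bonds change, the electronic energy at B3LYP-D3(BJ)/def2-SVP in the gas phase stands at 44.7 kcal/mol above the minimum at the reactant end of the path; C8-N1 is 1.90 Å long (bond order 0.52), C8-O5 is 1.86 Å long (0.43).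

The same atoms, C8, N1 and O5, come up again at the next point. 99% into that stretch the energy stands at 6.3 kcal/mol; C8-N1 is 1.53 Å long (bond order 0.93), C8-O5 is 2.32 Å long (0.03).

At 99% of that stretch the path is not yet at its end: the energy there lies 22.7 kcal/mol above the minimum at the product end of the path. The step as a whole comes with a reaction energy of -16.4 kcal/mol in electronic energy between the minima at the two ends of the path at B3LYP-D3(BJ)/def2-SVP in the gas phase.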